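The forecaster saw the structures, the bonds that change, the level and the medium, and nothing that the calculation yields: no energy, no length, no charge. What lay before it was a drawing.

The step as drawn is `O=C1CC[N+:7](=[CH2:8])[N-:4]1.C=CC[CH:9]=[CH2:5]>>C=CC[C@@H:9]1[N:4]2C(=O)CC[N:7]2[CH2:8][CH2:5]1`.

As drawn, from left to right, this step is a 1,3-dipolar cycloaddition of an azomethine imine to an alkene.

Partner A is `[CH2:8]=[N+:7]1CCC(=O)[N-:4]1`, which bears N4, N7 and C8, and partner B is `C=CC[CH:9]=[CH2:5]`, which bears C5 and C9.

What can be read off the drawing? In partner A, N7 carries the positive formal charge and is doubly bonded to C8. N4 carries the negative formal charge, is bonded to N7 and is also bonded to the carbonyl carbon of the ring. In partner B, C5 is the terminal methylene of a double bond. C9 is the internal carbon of that double bond, and it carries the allyl chain. Two bonds form, C8-C5 and N4-C9. C8-N7 drops to a single bond, and C5-C9 drops to a single bond.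

Which distances should the saddle point have? The forecaster reasoned that the filled orbital of the alkene would meet the empty orbital of the dipole mainly at C5 and C8. It expected C8-C5 to be the shorter of the two new bonds. It thought N4-C9 should stay longer because a conjugated nitrogen would meet a carbon bearing the allyl group there.

How high should the climb be? The forecaster reasoned that the carbonyl would stabilize the dipole. It expected an unactivated alkene to give a slow reaction. It thought a preorganized cyclic dipole and an open alkene end should ease the climb.

Where on the path should the transition state stand? The forecaster concluded that it should be central. It reasoned that both bonds would be beyond bonding distance while the carbon-carbon bond would already be advanced.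

The calculation now takes up the same questions, one at a time. What kind of point does it locate? The saddle point has a single imaginary frequency of 363i cm-1, and the path has a single stage.

And its distances? The optimised structure has a C8-C5 distance of 2.19 Å at the transition state.

The forecast of 2.20 Å for C8-C5 was 0.01 Å too long, which counts as a hit.

For the other forming bond it has an N4-C9 distance of 2.31 Å.

The forecast of 2.45 Å for N4-C9 was 0.14 Å too long, which counts as a hit.

In the finished ring these bonds come to a C8-C5 distance of 1.54 Å at the product end of the path and an N4-C9 distance of 1.45 Å.

Now the height of the climb. The setting, unless another is named: free energy (low modes after Grimme, 1 atm), ωB97M-V/def2-TZVP//B3LYP-D3(BJ)/def2-SVP, the gas phase, with a barrier measured from the complex of the two partners.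

A first view comes from taking the saddle point apart into its two partners. The 12.7 kcal/mol of electronic energy to distort partner A, the 7.5 kcal/mol of electronic energy to distort partner B and the electronic interaction energy of -17.1 kcal/mol between them add up to the barrier of 3.1 kcal/mol in electronic energy above the separated molecules at B3LYP-D3(BJ)/def2-SVP in the gas phase.

The step as a whole then costs a barrier of 16.4 kcal/mol at ωB97M-V/def2-TZVP//B3LYP-D3(BJ)/def2-SVP in the gas phase, in free energy (low modes after Grimme, 1 atm), above the complex of the two partners.

The blind forecast of 22.0 kcal/mol for the barrier in free energy (low modes after Grimme, 1 atm) above the complex of the two partners at ωB97M-V/def2-TZVP//B3LYP-D3(BJ)/def2-SVP in the gas phase was 5.6 kcal/mol too high.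

Across the full path stands a reaction energy of -33.8 kcal/mol at ωB97M-V/def2-TZVP//B3LYP-D3(BJ)/def2-SVP in the gas phase, in free energy (low modes after Grimme, 1 atm), between the minima at the two ends of the path.

The last question is the look of the transition state. The bond orders are of Wiberg's kind, in the IAO basis and the charges are IAO charges, at B3LYP-D3(BJ)/def2-SVP.

The forming bonds show a C8-C5 bond order of 0.38 at the transition state and an N4-C9 bond order of 0.25. Beside them stand a C8-N7 bond order of 1.38 and a C5-C9 bond order of 1.56.

How much charge has passed between the partners by then? Partner A has taken up 0.03 e of charge at the transition state, and partner B has given up 0.03 e of charge at the transition state. For C8 the path shows a charge of -0.23 e on C8 at the reactant end of the path and then a charge of -0.17 e on C8 at the transition state. For N4 it shows a charge of -0.34 e on N4 at the reactant end of the path and then a charge of -0.31 e on N4 at the transition state.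

And the progress of the bonds? C8-C5 has made 38% of its change in bond order, and N4-C9 has made 26% of its change in bond order. On average the two forming bonds stand at 32% of their change in bond order. The saddle point carries a synchronicity of 0.81 at the transition state.

As to its place on the path, the blind forecast that the transition state would be central does not hold: the saddle point is early.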